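`C=C/[CH:9]=[N+:6](/C)[O-:7].C[C:3]#[CH:4]`

Two bonds have to be made: C9-C3 forms and O7-C4 forms. Nothing in the drawing has to break outright. I start from `C=C/[CH:9]=[N+:6](/C)[O-:7]` and `C[C:3]#[CH:4]`. C9 is doubly bonded to N6, and N6 carries the positive formal charge, a methyl group and the negatively charged O7. C9 also holds a vinyl group. In the alkyne, C3 bears the methyl group and C4 is the end with the hydrogen.

I join them. C9 goes to the substituted carbon, O7 goes to the terminal one. The C9-N6 bond drops to a single bond. The triple bond C3-C4 becomes the double bond that remains in `C=C[C@@H:9]1[N:6](C)[O:7][CH:4]=[C:3]1C`. The formal charges on N6 and O7 are gone in the product. At the saddle point the reacting atoms C9, N6, O7, C4 and C3 form a ring of five atoms.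

Now I need an energy, and an energy needs a convention. For everything below, the level is B3LYP-D3(BJ)/def2-SVP in the gas phase and the energies are given in electronic energy, unless something else is named; a barrier is counted from the separated molecules. The saddle point and the minima on both sides were optimised at that level, and every other level is a single point on those structures.

What is open? How does the barrier of this one step differ from level to level? What does the dispersion term do to it?

I take the dispersion term at once: at B3LYP-D3(BJ)/def2-SVP, in electronic energy, the D3(BJ) dispersion term lowers the barrier, counted from the separated molecules, by 7.4 kcal/mol.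

Then the other levels, by name. Staying with the same family of names, going from B3LYP-D3(BJ)/def2-SVP to B3LYP/6-31G(d)//B3LYP-D3(BJ)/def2-SVP, in electronic energy in the gas phase, raises the barrier, counted from the separated molecules, by 6.4 kcal/mol. Next level: going from B3LYP-D3(BJ)/def2-SVP to M06-2X/6-31G(d)//B3LYP-D3(BJ)/def2-SVP, in electronic energy in the gas phase, moves the barrier, counted from the separated molecules, by 0.4 kcal/mol, which counts as about the same. After that, going from B3LYP-D3(BJ)/def2-SVP to PBE0-D3(BJ)/def2-SVP//B3LYP-D3(BJ)/def2-SVP, in electronic energy in the gas phase, lowers the barrier, counted from the separated molecules, by 1.5 kcal/mol. One level is left, and going from B3LYP-D3(BJ)/def2-SVP to ωB97X-D/def2-TZVP//B3LYP-D3(BJ)/def2-SVP, in electronic energy in the gas phase, raises the barrier, counted from the separated molecules, by 6.8 kcal/mol.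

Those are the shifts. How high is the barrier itself in each case? I commit to the full row: with the saddle point and the minima on both sides kept as optimised at B3LYP-D3(BJ)/def2-SVP, the barrier in electronic energy above the separated molecules in the gas phase comes to 12.8 kcal/mol at B3LYP-D3(BJ)/def2-SVP, 19.3 kcal/mol at B3LYP/6-31G(d), 20.3 kcal/mol at B3LYP/def2-SVP, 13.3 kcal/mol at M06-2X/6-31G(d), 11.3 kcal/mol at PBE0-D3(BJ)/def2-SVP and 19.7 kcal/mol at ωB97X-D/def2-TZVP.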